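Student: When this aryl radical closes onto its allyl group, how does the step go, and how high is the barrier?

Tutor: Which new carbon-carbon bond is needed, and how long is it at the transition state? Let us read the drawing together. `COc1c(OC)cc(cc1OC)C(/C=C\Nc1[c:6]c(OC[CH:9]=[CH2:4])c(cc1)OC)=O>>[CH:9]1[CH2:4][c:6]2c(OC1)c(OC)ccc2N/C=C\C(=O)c1cc(c(OC)c(OC)c1)OC` The radical centre is C6, a ring carbon with no hydrogen on it. One of its ring neighbours bears the nitrogen, and the other bears the allyloxy oxygen. A methoxy group stands on the next ring carbon, and the nitrogen carries a chain with a ketone and a trimethoxyphenyl ring. In the allyl group, C4 is the terminal methylene carbon and C9 is the inner carbon.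

In kind, the step is a six-membered ring closure by an aryl radical on an allyl group.

One bond forms, C4-C6. C4-C9 becomes single, and in the product C9 carries the unpaired electron. So what do these two bonds look like at the saddle point, and how high is the climb?

The allyl double bond has a C4-C9 separation of 1.32 Å in the path's first minimum. The saddle point shows C4-C6 of length 2.28 Å in the transition state, alongside a C4-C9 distance of 1.35 Å at the saddle. The new ring carries C4-C6 of length 1.51 Å at the end of the path, alongside a C4-C9 distance of 1.49 Å at the product end of the path.

Now the energies: the measure is gas-phase electronic energy, from the reactant-side minimum.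

Both geometries and energies rest on the neural network potential OrbMol v2.

This step has a 7.2 kcal/mol barrier. Where does it finish? The computation finds a -35.5 kcal/mol reaction energy between the two end minima. The barrier is that of one initial conformer. The potential aims to copy ωB97M-V with def2-TZVPD.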